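B: How close do the two reacting carbons come at the transition state, and what does that cost?

A: Take the step as drawn: `c1(c2c(nc([nH]1)/C=C/c1ccc([CH:1]=[O:9])cc1)cccc2)=O.N1(C)C(=C(S[C:7]1)C)C.CO>>[c:7]1(sc(c([n+]1C)C)C)[C@@H:1]([O-:9])c1ccc(/C=C/c2[nH]c(c3ccccc3n2)=O)cc1.CO`

What happens here is an addition of an N-heterocyclic carbene to an aldehyde, with methanol beside the oxygen.

B: What sits on the reacting atoms?

A: C1 is the aldehyde carbon. It bears one hydrogen, a double bond to O9 and a benzene ring, and that ring carries an alkene arm to the quinazolinone at the para position. C7 is the carbene carbon of a five-membered ring, flanked by sulfur and by a nitrogen with a methyl group. The two other ring carbons carry one methyl group each.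

B: Which bonds change?

A: One word on terms: the bond orders are of Wiberg's kind, computed with GFN2-xTB. In the drawings, C1-C7 forms and O9-C1 turns into a single bond. The product carries a formal negative charge on O9 and a formal positive charge on the ring nitrogen.

B: At the transition state, how long is the forming bond, and what bond orders do the two bonds have?

A: The computation shows C1-C7 of length 2.09 Å at the saddle point, with a C1-C7 bond order of 0.35. The carbon-oxygen bond there shows an O9-C1 bond order of 1.59.

B: And how long is the new bond once made?

A: The optimised structure has C1-C7 measuring 1.54 Å at the path's end.

B: Now the cost. What are the terms for the energies?

A: For the energies, barriers count from the starting minimum, as gas-phase free energy (1 atm, 298 K, low modes after Grimme); at the start of the path the molecules lie together as a single complex. The neural network potential OrbMol v2 gave both energies and geometries. The potential approximates ωB97M-V/def2-TZVPD. The electronic energies were corrected by a small network trained on similar steps at the potential's target DFT level.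

B: How high is the step?

A: It has a barrier of 5.2 kcal/mol. A single arrangement and conformer of the partners was followed, and a lower one may exist.

B: And where does it end?

A: The computation yields an energy change of -3.9 kcal/mol between the path's two minima, the products lying together as one complex. The drawing leaves out a hydrogen bond from a hydroxyl hydrogen of the methanol to O9, present at all three points. Thermal terms stem from the uncorrected potential.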